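`C[N-:3][N+:7]#[C:9]C(F)(F)F.CC[C:6](C)=[CH2:1]`

Let us draw the ring of five atoms in which the bonds change: C9, N7, N3, C1, C6, and back to C9. Three of these atoms come from one molecule, `C[N-:3][N+:7]#[C:9]C(F)(F)F`, where C9 carries the trifluoromethyl group, N7 holds the formal positive charge, and N3 holds the formal negative charge along with a methyl group. The other two come from the alkene `CC[C:6](C)=[CH2:1]`, where C1 is the methylene end and C6 bears a methyl and an ethyl group.

Now we read off what has to happen to reach `CC[C@:6]1(C)[C:9](C(F)(F)F)=[N:7][N:3](C)[CH2:1]1`. Two bonds form. C9-C6 is a new bond that joins the carbon bearing the trifluoromethyl group to the substituted alkene carbon. N3-C1 is a new bond that joins the methylated nitrogen to the methylene end. Within the ring, C9-N7 is drawn triple on the left and double on the right. C6-C1 drops to a single bond. In the product C6 has four carbon neighbours, and it is a stereocentre.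

So we have our questions on the board. Where along the path does the transition state lie? How high is the climb to it? How far has each of the two new bonds come when the energy is near its top, and where do the atoms stand near the product end?

We need conventions in place, so let us settle them now: bond orders are Wiberg bond orders in the IAO basis and charges are IAO charges. And for energies, what follows is electronic energy at B3LYP-D3(BJ)/def2-SVP in the gas phase wherever nothing else is named, with each barrier counted from the complex of the two partners.

We start walking from the reactant end and stop on the climb, with our eyes on the two gaps across which the partners meet. In the calculation, 26% into the stretch of the path in which the bonds change, the electronic energy at B3LYP-D3(BJ)/def2-SVP in the gas phase stands at 9.9 kcal/mol above the complex of the two partners; C9-C6 is 2.44 Å long (bond order 0.17), N3-C1 is 2.49 Å long (0.15).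

What to look at next is the top itself. On its location, the transition state comes at 33% of the stretch of the path in which the bonds change. Judged by how far the bond changes have come, the transition state is early. For the height of the climb the path's own geometry level gives a barrier in electronic energy above the complex of the two partners at B3LYP-D3(BJ)/def2-SVP in the gas phase that comes to 10.2 kcal/mol. Single-point energies on the same geometries yield a barrier in electronic energy above the complex of the two partners at ωB97M-V/def2-TZVP//B3LYP-D3(BJ)/def2-SVP in the gas phase that comes to 13.2 kcal/mol.

Is there any intermediate stop on the way across? As computed, the path has a single stage.

We can also ask where each new bond reaches its midpoint. For the carbon-carbon contact, C9-C6 is half changed at 51% of the stretch of the path in which the bonds change. For the nitrogen-carbon contact, N3-C1 is half changed at 55% of that stretch.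

Finally we move to the product end of the stretch and look at the same two contacts, now as ring bonds of the five-membered heterocycle. There, 97% into the stretch of the path in which the bonds change, the electronic energy at B3LYP-D3(BJ)/def2-SVP in the gas phase stands at 39.8 kcal/mol below the complex of the two partners; C9-C6 is 1.65 Å long (bond order 0.92), N3-C1 is 1.65 Å long (0.90).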